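How high is the barrier of the step between the two molecules below, and how does that number depend on the kind of energy and on the starting point of the count?

In `CC(=O)[CH:1]=[N+:7]=[N-:8]`, C1 carries a hydrogen and an acetyl group and is bonded to N7, which bears a formal positive charge; the terminal N8 bears a formal negative charge. In `[CH2:2]=[S:4]`, the methylene carbon C2 is double-bonded to S4. Written as one step, the reaction is `CC(=O)[CH:1]=[N+:7]=[N-:8].[CH2:2]=[S:4]>>CC(=O)[C@@H:1]1[N:7]=[N:8][CH2:2][S:4]1`.

Two bonds form: C1-S4 and N8-C2. C1-N7 drops to a single bond, and S4-C2 drops to a single bond. The product has a five-membered ring of C1, N7, N8, C2 and S4, with the acetyl group on C1. The step drawn here, read from left to right, is a 1,3-dipolar cycloaddition of a diazo compound to a thiocarbonyl group. At the transition state the reacting atoms form a ring of five atoms, and the arrangement is s-cis: the oxygen of the carbonyl group on C1 lies on the same side of its bond to C1 as the double bond C1-N7.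

What, then, is the height of this saddle point? Throughout, the level is ωB97M-V/def2-TZVP//B3LYP-D3(BJ)/def2-SVP in the gas phase and the energies are given in electronic energy, unless something else is named; a barrier is counted from the separated molecules. On this convention the step has a barrier in electronic energy above the separated molecules at ωB97M-V/def2-TZVP//B3LYP-D3(BJ)/def2-SVP in the gas phase that comes to 5.2 kcal/mol.

Does the number stay put when the kind of energy changes? The next kind brings a barrier in electronic energy with zero-point energy above the separated molecules at ωB97M-V/def2-TZVP//B3LYP-D3(BJ)/def2-SVP in the gas phase that comes to 7.1 kcal/mol. The enthalpy of activation is the difference in enthalpy between the transition state and the starting point, the heat taken up on reaching the saddle point at constant pressure. For this step the calculation arrives at a barrier in enthalpy above the separated molecules at ωB97M-V/def2-TZVP//B3LYP-D3(BJ)/def2-SVP in the gas phase that comes to 6.1 kcal/mol. Free energy comes next, with a barrier in free energy (harmonic, 1 atm) above the separated molecules at ωB97M-V/def2-TZVP//B3LYP-D3(BJ)/def2-SVP in the gas phase that comes to 18.5 kcal/mol. A different treatment of the low modes leads to a barrier in free energy (low modes after Grimme, 1 atm) above the separated molecules at ωB97M-V/def2-TZVP//B3LYP-D3(BJ)/def2-SVP in the gas phase that comes to 18.8 kcal/mol. With the other standard state, the harmonic treatment has a barrier in free energy (harmonic, 1 M) above the separated molecules at ωB97M-V/def2-TZVP//B3LYP-D3(BJ)/def2-SVP in the gas phase that comes to 16.6 kcal/mol. The treatment of the low modes in that standard state has a barrier in free energy (low modes after Grimme, 1 M) above the separated molecules at ωB97M-V/def2-TZVP//B3LYP-D3(BJ)/def2-SVP in the gas phase that comes to 16.9 kcal/mol.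

From where else can the count start? The two partners form a complex, and this minimum is a zero of its own. Counted from it, the step has a barrier in electronic energy above the complex of the two partners at ωB97M-V/def2-TZVP//B3LYP-D3(BJ)/def2-SVP in the gas phase that comes to 10.2 kcal/mol. In free energy, the same complex is the base of a barrier in free energy (low modes after Grimme, 1 atm) above the complex of the two partners at ωB97M-V/def2-TZVP//B3LYP-D3(BJ)/def2-SVP in the gas phase that comes to 12.6 kcal/mol.

How far apart do the two zeros lie? Counted from the complex of the two partners the barrier in electronic energy at B3LYP-D3(BJ)/def2-SVP in the gas phase is 7.6 kcal/mol higher than counted from the separated molecules. One caution: in a basis of this size each partner borrows the other's basis functions once the two are close, which lowers the complex and the transition state by a few kcal/mol against the separated molecules (basis-set superposition).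

Where does the step lead? It ends at the ring `CC(=O)[C@@H]1N=NCS1`. The step has a reaction energy in electronic energy between the minima at the two ends of the path at ωB97M-V/def2-TZVP//B3LYP-D3(BJ)/def2-SVP in the gas phase that comes to -26.1 kcal/mol. It also has a reaction energy in electronic energy between the minima at the two ends of the path at B3LYP-D3(BJ)/def2-SVP in the gas phase that comes to -18.5 kcal/mol.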